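Let us start with what is drawn on the board. One partner is `[NH:1]=[CH2:2]`, an imine with only hydrogens on N1 and C2. The other is `C[C:5](N)([OH:8])[CH:6]=O`. Its carbon C5 carries four different things: a methyl group, an amino group, the hydroxyl group made of O8 and H8, and the formyl carbon C6. On the product side we have `C[C:5](N)=[O:8]` and `O=[CH:6][CH2:2][NH2:1]`. So the bookkeeping is plain. C2-C6 forms and N1-H8 forms. C6-C5 breaks and H8-O8 breaks. Reading the drawings again, C5-O8 rises to a double bond, and C2-N1 drops to a single bond. The reacting atoms form a ring of six atoms at the transition state.

What would one expect with nothing but these drawings? The forecaster reasoned that the amino group on C5 should ease the loss of the carbon-carbon bond, since the carbonyl that emerges would be an amide. It reasoned that the formyl group could take up negative charge building on C6. It thought that proton delivery to N1 would make C2 a readier acceptor, so that the two transfers should assist each other. Even so, the forecaster judged that cutting a carbon-carbon single bond in a neutral molecule would be costly. The proton was expected to move cheaply, with H8-O8 lengthening before N1-H8 is made. The saddle point was expected to sit midway, and the path was expected to run in a single stage with no intermediate.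

Now we walk the path. We write down two conventions: the level is B3LYP-D3(BJ)/def2-SVP in the gas phase and the energies are given in electronic energy, unless something else is named; a barrier is counted from the complex of the two partners, and bond orders are Wiberg bond orders in the IAO basis.

We look at the start of the stretch and ask where the proton sits and how distant the two carbons are: at 1% of the stretch of the path in which the bonds change the electronic energy at B3LYP-D3(BJ)/def2-SVP in the gas phase is 16.5 kcal/mol above the complex of the two partners, with C2-C6 at 2.40 Å (bond order 0.06), N1-H8 at 1.62 Å (0.17), C6-C5 at 1.58 Å (0.89), H8-O8 at 1.00 Å (0.70).

How high is the top? The climb comes out as a 44.5 kcal/mol barrier in electronic energy above the complex of the two partners at B3LYP-D3(BJ)/def2-SVP in the gas phase. Beside it we write a 51.8 kcal/mol barrier in electronic energy above the complex of the two partners at ωB97M-V/def2-TZVP//B3LYP-D3(BJ)/def2-SVP in the gas phase. On the height, the blind forecast of 33.0 kcal/mol for the barrier in electronic energy above the complex of the two partners at B3LYP-D3(BJ)/def2-SVP in the gas phase lies 11.5 kcal/mol under the calculated value.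

Where on the stretch does the top lie? The transition state lies at 46% of the stretch of the path in which the bonds change. The blind forecast that the transition state would be central holds: judged by how far the bond changes have come, the transition state is central.

Next we ask about the sequence, taking the proton against the new carbon-carbon bond. In the calculation, along the path N1-H8 changes before C2-C6. For the two bonds to H8 themselves, the blind forecast that H8-O8 would change before N1-H8 along the path stays open: the calculation does not settle it.

Past the top, the thing to watch is the carbon skeleton, meaning the old link to C5 and the new link to C2: at 74% of the stretch of the path in which the bonds change the electronic energy at B3LYP-D3(BJ)/def2-SVP in the gas phase is 28.0 kcal/mol above the complex of the two partners, with C2-C6 at 1.87 Å (bond order 0.71), N1-H8 at 1.02 Å (0.81), C6-C5 at 2.11 Å (0.18), H8-O8 at 1.67 Å (0.09).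

That leaves the shape of the whole path, and here the blind forecast that the path would run in one stage holds: the path has a single stage.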